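I start where the forecaster started, with `C=[C:4](ON)[CH:1]([OH:6])[OH:8]` and nothing else. C1 carries H1 and two hydroxyl groups, O6 and O8, and it is joined to the alkene carbon C4. On the other side of the arrow stand `[H]/[O+:6]=[C-:1]\[OH:8]` and `C=[CH:4]ON`. I read off the changes. C1-H1 breaks. C4-H1 forms. C1-C4 breaks. C1 ends up with its two oxygens and nothing else.

The forecaster thought of a carbene leaving the molecule. It reasoned that this is the reverse of a carbene inserting into a vinylic carbon-hydrogen bond. The forecaster argued that a carbene with two hydroxyl donors would be reluctant to insert. The outward step should then pay the cost of making the carbene and an intrinsic barrier on top. The forecaster judged that the two hydroxyl groups would ease that cost, but it expected the climb to stay demanding with two bonds lost and one made.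

On geometry, the forecaster reasoned that insertion saddle points would lie early on the carbene side. Seen from my side, it expected a late transition state. H1 should then sit closer to C4 than to C1. It pictured the old bond to C1 as stretched and the new bond to C4 as still somewhat long.

Now the calculation. I take the geometry before anything else. Three of the named atoms, C1, C4 and H1, form the ring at the saddle point. I ask where H1 is. The optimised saddle point has C4-H1 measuring 1.23 Å at the transition state. The forecast of 1.30 Å for C4-H1 was 0.07 Å too long, which counts as a hit. I move to the bond that H1 is leaving. In the starting minimum I find C1-H1 measuring 1.11 Å at the reactant end of the path. At the top of the path the structure shows C1-H1 measuring 1.57 Å at the transition state. On this second distance, the forecast of 1.45 Å for C1-H1 was 0.12 Å too short, which counts as a hit.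

Next I want to know how far each bond has come. A word on the measures: the bond orders are of Wiberg's kind, in the IAO basis and the charges are IAO charges, at B3LYP-D3(BJ)/def2-SVP. For the hydrogen's new bond, C4-H1 has covered 63% of the way to its product bond order at the transition state. For its old one, C1-H1 has covered 70% of the way to its product bond order. Then the carbon-carbon bond: C1-C4 has covered 3% of the way to its product bond order. Over the whole set, the three forming and breaking bonds have made 45% of their change in bond order on average. As to the course of the path, the path runs in two stages through a single transition state, with no minimum between them. That brings me to the position of the saddle point, where the blind forecast that the transition state would be late does not hold: the transition state is central.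

The energy comes now. The convention: barriers are counted from the minimum at the reactant end of the path; unless something else is named they are given in electronic energy, in the gas phase, at ωB97M-V/def2-TZVP//B3LYP-D3(BJ)/def2-SVP. For the height of the climb the computed path yields a barrier of 78.4 kcal/mol in electronic energy above the minimum at the reactant end of the path at ωB97M-V/def2-TZVP//B3LYP-D3(BJ)/def2-SVP in the gas phase. The blind forecast of 68.0 kcal/mol for the barrier in electronic energy above the minimum at the reactant end of the path at ωB97M-V/def2-TZVP//B3LYP-D3(BJ)/def2-SVP in the gas phase was 10.4 kcal/mol too low.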